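In `N#Cc1ccc([C@H]2C[C@@H:4]3[CH:9]=[CH:5][C@H:7]2[C:1](=O)[O:6]3)cc1>>O=[C:1]=[O:6].N#Cc1ccc([C@H]2C[CH:4]=[CH:9][CH:5]=[CH:7]2)cc1`, C7 carries the carbonyl carbon C1 and stands next to a ring carbon that bears a phenyl ring with a cyano group in the para position. C4 carries the ring oxygen O6 and stands next to a methylene carbon with no substituent, and this methylene carbon links C4 to the aryl-bearing carbon. The reactant is one molecule: the ester unit made of C1 and O6 joins C7 to C4 across a carbon ring, and a second link between those two atoms runs through C5 and C9, which share a double bond. In this step C7-C1 breaks and C4-O6 breaks, and C1 leaves with O6 and the carbonyl oxygen as carbon dioxide. O6-C1 rises to a double bond. In the carbon ring, C5-C9 drops to a single bond, while C7-C5 rises to a double bond and C9-C4 rises to a double bond. The larger product is a ring of six carbons that holds two conjugated double bonds. C7 now bears one hydrogen, and so does C4, each as a doubly bonded ring carbon.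

A card (the numbers of one class's reactions, counted together) of this reaction's class rests on 57 reactions that we have computed ourselves; each is, as drawn, a retro-Diels-Alder loss of carbon dioxide from the bicyclic adduct of a 2-pyrone and an alkene; these reactions all start from the adduct of 2-pyrone, methyl 2-pyrone-3-carboxylate or methyl 2-pyrone-5-carboxylate, and a monosubstituted alkene. All energies here are electronic, at ωB97M-V/def2-TZVP//B3LYP-D3(BJ)/def2-SVP in the gas phase, and a barrier is measured from the minimum at the reactant end of the path. Half of the card's barriers lie under 38.5 kcal/mol, half over it; the middle eight tenths reach from 35.9 kcal/mol to 39.8 kcal/mol. With each member left out in turn, the median of the others misses its barrier by 1.1 kcal/mol on the mean and comes within two kcal/mol for 81% of them. Without this reaction in the count the card's median, its estimate, is 38.5 kcal/mol. Computed, this reaction's barrier comes to 38.5 kcal/mol. The range of eight in ten of the card's barriers has this one inside it. The estimate came out exactly right, to the tenth; the card's mean error is 1.1 kcal/mol. At the saddle point, eight of ten of the card's reactions show C7-C1 at 1.79 Å to 1.84 Å; estimate 1.83 Å, calculation 1.79 Å; eight of ten of the card's reactions show C4-O6 at 2.12 Å to 2.19 Å; estimate 2.14 Å, calculation 2.21 Å.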